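Let us begin with what the forecaster had in front of it: the structures, the bonds that change, the level and the medium. It had no number from the calculation, so every height and distance on its page came from reading the drawing. We write the same drawing on the board: `C/[N+:6]([CH2-:3])=[CH:7]\[C:5](C)=O.C[C:1]#[C:2]C=O>>C[N:6]1[CH2:3][C:2](C=O)=[C:1](C)[C@H:7]1[C:5](C)=O`.

As drawn, from left to right, this step is a 1,3-dipolar cycloaddition of an azomethine ylide to an alkyne.

Partner A is `[CH2-:3]/[N+:6](C)=[CH:7]/[C:5](C)=O`, which bears C3, C5, N6 and C7, and partner B is `C[C:1]#[C:2]C=O`, which bears C1 and C2. In partner A, N6 carries a methyl group and the formal positive charge, C3 is a methylene end with the formal negative charge, and C7 bears the acetyl group through C5. In partner B, C1 carries a methyl group and C2 carries the aldehyde group. C7-C1 and C3-C2 are the two bonds that form. The product has a five-membered ring that contains one nitrogen.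

Now we follow the forecaster's reasoning. The forecaster reasoned, probably mistakenly, that the acetyl group would mute C7 and leave C3 as the strongly nucleophilic end; in such an ylide the enolate-like C7 is usually the more nucleophilic end. It reasoned that the aldehyde would make C1 the electrophilic site and leave C2 charge-rich. The forecaster judged the match imperfect, with the supposedly nucleophilic C3 sent to C2 and the supposedly muted C7 sent to C1. The forecaster thought the methyl group on C1 would also get in the way of the acetyl-bearing C7. It concluded that these features would push the barrier up. The reactive dipole and the strongly activated alkyne should still keep that barrier in check, in the forecaster's view. For the geometry, the forecaster reasoned that C7-C1 should be the shorter forming bond, with C3-C2 the longer one. The forecaster argued that C2 would resist bonding by being charge-rich and engaged with the aldehyde. The forecaster concluded that both forming bonds would still be long at the saddle point and that the transition state should be early.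

Now to the calculation. Unless something else is named, barriers are counted from the separated molecules and given in electronic energy, in the gas phase, at ωB97M-V/def2-TZVP//B3LYP-D3(BJ)/def2-SVP. We begin with an 8.0 kcal/mol barrier in electronic energy above the complex of the two partners at ωB97M-V/def2-TZVP//B3LYP-D3(BJ)/def2-SVP in the gas phase. Next on the board goes a 0.0 kcal/mol barrier in electronic energy above the separated molecules at ωB97M-V/def2-TZVP//B3LYP-D3(BJ)/def2-SVP in the gas phase. The blind forecast of 13.0 kcal/mol for the barrier in electronic energy above the separated molecules at ωB97M-V/def2-TZVP//B3LYP-D3(BJ)/def2-SVP in the gas phase lies 13.0 kcal/mol over the calculated value.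

How do the partners pay for reaching that point? The electronic distortion energy of partner B at B3LYP-D3(BJ)/def2-SVP in the gas phase, 10.2 kcal/mol, is larger than that of partner A, 8.1 kcal/mol. Against that stands an electronic interaction energy of -21.0 kcal/mol between the two distorted partners at the transition state at B3LYP-D3(BJ)/def2-SVP in the gas phase.

We turn to the geometry of the saddle point. The optimised structure has C7-C1 at 2.28 Å at the transition state. The forecast of 2.25 Å for C7-C1 is 0.03 Å shorter than the calculated value and counts as a hit. For the second forming bond, the same structure has C3-C2 at 2.40 Å. The forecast of 2.45 Å for C3-C2 is 0.05 Å longer than the calculated value and counts as a hit. The path ends with C7-C1 at 1.53 Å at the product end of the path and C3-C2 at 1.52 Å.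

How far have the bonds come at the saddle point? The bond orders are of Wiberg's kind, in the IAO basis and the charges are IAO charges, at B3LYP-D3(BJ)/def2-SVP. The structure carries C7-C1 with a bond order of 0.30 at the transition state and C3-C2 with a bond order of 0.21. Around them we find C1-C2 with a bond order of 2.40, C7-C5 with a bond order of 1.13 and C3-N6 with a bond order of 1.44. C7-C1 stands at 31% of its change in bond order, and C3-C2 stands at 21% of its change in bond order. The two forming bonds have made 26% of their change in bond order on average. The blind forecast that the transition state would be early holds: this is an early transition state.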